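Methyl member: `C[C:3]#[N+:6][O-:2].COC[C:8]#[CH:1]>>COC[c:8]1[c:3](C)[n:6][o:2][cH:1]1`

Isopropyl member: `CC(C)[C:3]#[N+:6][O-:2].COC[C:8]#[CH:1]>>COC[c:8]1[c:3](C(C)C)[n:6][o:2][cH:1]1`

The two reactions shown share their class: either one, taken from left to right as drawn, is a 1,3-dipolar cycloaddition of a nitrile oxide to an alkyne.

One swap, that's all: the methyl member has a methyl group on C3 where the isopropyl member has an isopropyl group. Left-hand side, both members: two separate molecules. One is the nitrile oxide, a chain of C3, N6 and O2, with a triple bond C3-N6, a formal positive charge on N6 and a formal negative charge on O2. The other is the alkyne: C1 is the terminal carbon with its hydrogen, C8 is the inner one and carries the methoxymethyl group, and C8-C1 is a triple bond. Right-hand side: one molecule, a ring of five atoms running C8, C3, N6, O2, C1 and back to C8, with no formal charges. New on the right, for both members: the bonds C3-C8 and O2-C1. Gone: the triple bonds C3-N6 and C8-C1; those atom pairs are joined by ring bonds now. Note to self on the group: on both sides it sits directly on C3, an atom whose bonds change. On the left C3 is the end of the nitrile oxide chain; on the right C3 is a ring atom, bonded to C8 and N6.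

Two reaction energies within 1.0 kcal/mol of each other are too close to call; otherwise the more negative one is named as the lower; right-hand side less left-hand side, taken between the separate, relaxed molecules of the two sides: that is either member's reaction energy; the four reaction energies are computed at B3LYP-D3(BJ)/def2-SVP for the gas phase; structures are not part of the comparison: reactants and products are those of B3LYP-D3(BJ)/def2-SVP, and so are the harmonic frequencies; free energy is meant at 298.15 K, with each molecule as an ideal gas at 1 atm; where two molecules become one, the free motion of two is traded for vibration in one, and the entropy so lost puts the reaction energy in free energy above the electronic one. For the reaction energy in electronic energy the calculation returns -82.2 kcal/mol for the methyl member and -83.3 kcal/mol for the isopropyl member; the difference comes to 1.1 kcal/mol, and the lower value belongs to the isopropyl member. The methyl member's reaction energy in free energy amounts to -64.7 kcal/mol, the isopropyl member's to -64.1 kcal/mol: a difference of 0.6 kcal/mol, too close to call. On paper, the isopropyl member's reaction forwards and the methyl member's backwards add up to an exchange, whose energy is the isopropyl member's reaction energy less the methyl member's. As the kind of energy changes, the methyl member's reaction energy shifts by +17.5 kcal/mol, the isopropyl member's by +19.2 kcal/mol: the difference goes from -1.1 kcal/mol to +0.6 kcal/mol, a change of 1.7 kcal/mol. From 172 reactions of this class 245 pairs were formed and counted: the median sizes are 17.8 kcal/mol for the shift of a reaction energy and 0.7 kcal/mol for the change of a difference; in eight pairs out of ten the change stays at 1.3 kcal/mol or less; a lower member can be named in electronic energy in 156 pairs: in free energy the same member is lower in 143, the other in none, and the call is too close in 13; this pair is one of the pairs counted for the class. In the case of one more pair from this class, no correction is applied: the difference in electronic energy is taken over in free energy, and eight times out of ten that misses by 1.3 kcal/mol or less; of the 156 ranked pairs the ranking survives in 143; one reaction energy alone shifts by 17.8 kcal/mol in the median, at least double the 0.7 kcal/mol of a difference; the 1.3 kcal/mol reflects how the differences scatter, not how accurate the harmonic treatment is. This pair: a change of 1.7 kcal/mol in the difference, outside the 1.3 kcal/mol that covers eight pairs in ten; the isopropyl member lies lower in electronic energy, while in free energy no lower member can be named.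

How often such an estimate holds was counted on some computed cases of the class; for further cases it may hold less often.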